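Student: Here is my step, `CN(C)C(=O)[C@@]1(C)C[C@:7]2(C)[N:3]=[N:2][C@H:1]1[N:6]=[N:8]2>>CN(C)C(=O)[C@@]1(C)C[C:7](C)=[N:3][N:2]=[CH:1]1.[N:6]#[N:8]`; how far along its path does the saddle point lie, and does this step go with the others of its class?

Tutor: Let us begin with what the drawing itself offers: the groups on and beside the reacting atoms. C1 carries one hydrogen. Its carbon neighbour in the ring is a quaternary centre, and that centre bears a methyl group and a dimethylamide group, attached through the carbonyl carbon. C7 carries a methyl group. Its carbon neighbour in the ring is a methylene group, which links C7 to that same quaternary centre. The two carbons are therefore not alike: C1 has hydrogen where C7 has methyl, and the dimethylamide group stands on the carbon next to C1, while the methylene group separates it from C7.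

Now the skeleton of the reactant, `CN(C)C(=O)[C@@]1(C)C[C@:7]2(C)[N:3]=[N:2][C@H:1]1[N:6]=[N:8]2`. C1 and C7 are its bridgeheads, and three bridges of two atoms each run between them. One bridge is N2=N3, with N2 on C1 and N3 on C7. A second is N6=N8, with N6 on C1 and N8 on C7. The third is the carbon bridge of the quaternary centre and the methylene group. Every ring of the drawn bicycle has six members.

As drawn, from left to right, this step is a retro-Diels-Alder loss of dinitrogen from the bicyclic adduct of an azine and an alkene.

Two bonds break, C7-N8 and N6-C1, and the drawing shows no new bond between atoms that were apart. N6 and N8 leave as `[N:6]#[N:8]`, the dinitrogen molecule, in which N8-N6 stands as a triple bond. What remains is `C[C:7]1=[N:3][N:2]=[CH:1][C@@](C)(C(=O)N(C)C)C1`, with one six-membered ring. Its ring atoms are C7, N3, N2, C1, the quaternary centre and the methylene group. In that ring, C7-N3 rises to a double bond and C1-N2 rises to a double bond, while N2-N3 drops to a single bond. The methyl group stays on C7, the hydrogen stays on C1, and the quaternary centre keeps its methyl and dimethylamide groups. Both breaking bonds tie the departing nitrogen pair to the bridgeheads: C7-N8 at one end, N6-C1 at the other.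

A bond's progress is the share made of its change in Wiberg bond order from end to end of the path; the energies, electronic, in the gas phase, at B3LYP-D3(BJ)/def2-SVP, count from the minimum at the reactant end of the path. The step has a barrier of 9.6 kcal/mol and a reaction energy of -41.3 kcal/mol. The saddle point has C7-N8 at 1.83 Å (bond order 0.54) and N6-C1 at 1.79 Å (bond order 0.58). There the two breaking bonds have come 42% of their way on the mean; in its class, 376 steps computed alike, the median is 39% and eight of ten lie between 36% and 42%: this step lies at the upper edge of that span, within a point of its end. These steps split at their median reaction energy, -35.3 kcal/mol: the more downhill half has its saddle points at a median of 38%, the other half at 39%: within a point of each other: in this class the two halves do not part; this step is of the more downhill half. Beside two other classes computed alike, from the most downhill on, each with its median reaction energy and the median of how far the bonds have come at its saddle points: this step's own class, 376 steps: -35.3 kcal/mol, 39%; 210 steps of the kind an electrocyclic ring opening of a cyclobutene: -9.5 kcal/mol, 45%; 220 steps of the kind an ester pyrolysis (syn elimination of an acid from a carboxylic or carbonic ester): +8.8 kcal/mol, 53%. Eight of ten or more of the steps of this step's class keep within 3 points of its median; allow for as much on a next step of the class.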